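On the azine side, `COC(=O)[c:5]1[n:10][n:6][cH:3][n:1][n:7]1`, the ring carbon C5 carries a methyl ester group and stands between N7 and N10, and the ring carbon C3 carries a hydrogen and stands between N1 and N6. On the alkyne side, `CCO[C:9]#[CH:11]`, C9 carries an ethoxy group and C11 carries a hydrogen. The step as drawn is `COC(=O)[c:5]1[n:10][n:6][cH:3][n:1][n:7]1.CCO[C:9]#[CH:11]>>CCO[C:9]1=[CH:11][C@:5]2(C(=O)OC)[N:10]=[N:6][C@H:3]1[N:1]=[N:7]2`. The step drawn here, read from left to right, is a Diels-Alder reaction of an azine with an alkyne. The azine is a six-membered ring of four nitrogen atoms and two carbon atoms, with C5 and C3 opposite each other and the nitrogen pairs N7, N1 and N10, N6 on its two sides. The alkyne is ethoxyethyne, a terminal alkyne whose triple bond joins C9 and C11. No bond breaks outright in this drawing, and no atom leaves. The product, `CCO[C:9]1=[CH:11][C@:5]2(C(=O)OC)[N:10]=[N:6][C@H:3]1[N:1]=[N:7]2`, is a single bicyclic molecule with C5 and C3 as its bridgeheads, linked by three bridges of two atoms each: C11 and C9, N10 and N6, N7 and N1. Two bonds form, C5-C11 and C3-C9, which join the ester-bearing ring carbon to the hydrogen-bearing alkyne carbon and the hydrogen-bearing ring carbon to the ethoxy-bearing alkyne carbon. C11-C9 drops to a double bond. C5-N7, C5-N10, N1-C3 and N6-C3 each drop to a single bond. N7-N1 and N10-N6 each rise to a double bond. The two levels differ in how the energy is computed, not in the structures: the geometries are those of B3LYP-D3(BJ)/def2-SVP; a reaction energy is the difference between the separate, relaxed molecules of the two sides; the energies are electronic, in the gas phase. The reaction energy of this step is -52.6 kcal/mol at B3LYP-D3(BJ)/def2-SVP, -48.1 kcal/mol at B3LYP-D3(BJ)/def2-TZVP, a shift of +4.5 kcal/mol. In this class, with 182 steps counted, shifts run from +4.1 kcal/mol to +6.1 kcal/mol in eight cases of ten, with a median of +5.2 kcal/mol; among those counted, this step lies inside that span. For a further step of this class, its reaction energy at B3LYP-D3(BJ)/def2-SVP plus 5.2 kcal/mol stands for the one at B3LYP-D3(BJ)/def2-TZVP, allowing 1.1 kcal/mol, as far as that span reaches from the median; it is the shift's spread that the margin measures: how near either level comes to the true value is another matter. For this step the rule yields -52.6 kcal/mol plus 5.2 kcal/mol, that is -47.4 kcal/mol; the calculation at B3LYP-D3(BJ)/def2-TZVP has -48.1 kcal/mol, a gap of 0.7 kcal/mol, inside the margin; without the median shift the two values lie 4.5 kcal/mol apart.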